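This case is one step between two molecules, and the forecaster who judged it beforehand worked within clear limits. It had the structures, the list of bonds that change, the level and the medium before it, but it had no number of any kind from the calculation. Partner A is `C=C(C)[CH:7](C)[NH2:8]`, which bears H8, H7, C7 and N8, and partner B is `[CH2:1]=[N:2]C`, which bears C1 and N2. In partner A, C7 carries H7, a methyl group and an isopropenyl group, and it is joined to N8, which carries H8 and a further hydrogen. In partner B, C1 is a methylene end joined by a double bond to N2, and N2 carries a methyl group. The drawn products are `[H]/[N:8]=[C:7](/C)C(=C)C` and `C[NH:2][CH3:1]`. H8 has to pass from N8 to N2, and H7 has to pass from C7 to C1, so the reacting atoms form a ring of six atoms at the transition state. C1-H7 and N2-H8 form, H7-C7 and H8-N8 break, C7-N8 rises to a double bond and C1-N2 drops to a single bond.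

From these structures the forecaster reasoned toward a barrier. It reasoned that a transfer through such a ring would still have to pay for breaking two bonds to hydrogen in one passage. It thought that the partners would also have to approach closely past the groups on C7. The forecaster expected those same groups to shave the barrier somewhat, since the alkene should stabilise any positive or radical character building at C7 as H7 departs. For the two bonds to H7, the forecaster expected about equal stretching at the saddle point, since the shift of H7 from carbon to carbon should be close to thermoneutral. The forecaster expected the transition state to lie centrally between reactant and product.

From here on, the level is M06-2X/def2-TZVP//B3LYP-D3(BJ)/def2-SVP in the gas phase and the energies are given in electronic energy, unless something else is named; a barrier is counted from the complex of the two partners. The calculation starts from the frontier orbitals of the two molecules. Partner A offers the HOMO of partner A at -6.3 eV at B3LYP-D3(BJ)/def2-SVP, and partner B offers the LUMO of partner B at -0.3 eV at B3LYP-D3(BJ)/def2-SVP. The gap from the HOMO of partner A to the LUMO of partner B at B3LYP-D3(BJ)/def2-SVP, 6.1 eV, is smaller than the gap from the HOMO of partner B to the LUMO of partner A at B3LYP-D3(BJ)/def2-SVP, 7.2 eV.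

The height of the step comes next. One figure to place is a barrier in electronic energy above the separated molecules at B3LYP-D3(BJ)/def2-SVP in the gas phase that comes to 26.1 kcal/mol. The 43.7 kcal/mol of electronic energy to distort partner A, the 13.8 kcal/mol of electronic energy to distort partner B and the electronic interaction energy of -31.4 kcal/mol between them add up to the barrier of 26.1 kcal/mol in electronic energy above the separated molecules at B3LYP-D3(BJ)/def2-SVP in the gas phase. The reference figure for the step is a barrier in electronic energy above the complex of the two partners at M06-2X/def2-TZVP//B3LYP-D3(BJ)/def2-SVP in the gas phase that comes to 40.9 kcal/mol. The blind forecast of 33.0 kcal/mol for the barrier in electronic energy above the complex of the two partners at M06-2X/def2-TZVP//B3LYP-D3(BJ)/def2-SVP in the gas phase came out 7.9 kcal/mol too low. Between the two ends of the path lies a reaction energy in electronic energy between the minima at the two ends of the path at M06-2X/def2-TZVP//B3LYP-D3(BJ)/def2-SVP in the gas phase that comes to -5.6 kcal/mol.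

Two hydrogens move in this step, and the geometry is best taken up one hydrogen at a time, with H7 to begin with. On the carbon it departs from, the path opens with an H7-C7 distance of 1.11 Å at the reactant end of the path and reaches an H7-C7 distance of 1.51 Å at the transition state. The forecast of 1.38 Å for H7-C7 came out 0.13 Å too short. For the same hydrogen arriving at C1, the optimised saddle point has a C1-H7 distance of 1.29 Å. The forecast of 1.38 Å for C1-H7 came out 0.09 Å too long, which counts as a hit. The transfer of H8 between the two nitrogens opens with an H8-N8 distance of 1.02 Å at the reactant end of the path and comes to an H8-N8 distance of 1.14 Å at the transition state. The receiving nitrogen stands at an N2-H8 distance of 1.48 Å.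

The motion that crosses the saddle point can be read for the same four bonds. The structure has a single imaginary frequency of 1016i cm-1. H7-C7 makes up 36% of the stretching of the four forming and breaking bonds in the imaginary mode, and C1-H7 makes up 26% of the stretching of the four forming and breaking bonds in the imaginary mode. N2-H8 makes up 25% of the stretching of the four forming and breaking bonds in the imaginary mode, and H8-N8 makes up 13% of the stretching of the four forming and breaking bonds in the imaginary mode.

Bond orders give a further view of the same atoms. For these, bond orders are Wiberg bond orders in the IAO basis and charges are IAO charges, at B3LYP-D3(BJ)/def2-SVP. The bonds around H7 carry C1-H7 with a bond order of 0.57 at the transition state and H7-C7 with a bond order of 0.34. Those around H8 carry N2-H8 with a bond order of 0.28 and H8-N8 with a bond order of 0.64. The two bonds between heavy atoms stand with C7-N8 with a bond order of 1.30 and C1-N2 with a bond order of 1.35. C1-H7 stands at 61% of its change in bond order, and H7-C7 stands at 64% of its change in bond order. N2-H8 stands at 29% of its change in bond order, and H8-N8 stands at 30% of its change in bond order. The four forming and breaking bonds have made 46% of their change in bond order on average, with a synchronicity of 0.76 at the transition state. On the position of the saddle point, the blind forecast that the transition state would be central holds: the saddle point is central.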